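What happens to the bonds in `CC(C)[C:2]([S:5][CH2:4][CH:3]=[CH2:1])=[CH2:7]>>CC(C)[C:2](=[S:5])[CH2:7][CH2:1][CH:3]=[CH2:4]`, and how high is the barrier of this step?

The ring of atoms in which the bonds change has six members at the saddle point, running C7, C2, S5, C4, C3, C1 and back to C7, and the calculation finds that ring in the shape of a boat. The same atoms are easy to find in the reactant `CC(C)[C:2]([S:5][CH2:4][CH:3]=[CH2:1])=[CH2:7]`, an allyl vinyl sulfide drawn as an open chain. S5 carries two carbons. On one side stands C2, which also bears the isopropyl group and is double-bonded to the terminal methylene C7. On the other side stands C4, the methylene of the allyl group, joined to C3, which is double-bonded to the terminal methylene C1. Read along the chain, the stretch of six atoms has a double bond at each end, and its two outer atoms are C7 and C1.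

The product `CC(C)[C:2](=[S:5])[CH2:7][CH2:1][CH:3]=[CH2:4]` shows which bonds must change. C7-C1 forms, and this is the one new bond of the step. S5-C4 breaks, which takes the sulfur off the allyl group. C2 keeps S5: C2-S5 rises to a double bond, the thiocarbonyl group of the product, and C7-C2 drops to a single bond. In the allyl part, C4-C3 rises to a double bond and C3-C1 drops to a single bond. C4 is now the terminal methylene of a vinyl end, and C1 is a chain methylene bound to C7. The allyl unit is thus attached through C4 in the reactant and through C1 in the product. One bond forms, one breaks and four change their order in the same step, and the isopropyl group stays on C2 throughout. Reactant and product are isomers.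

Energies are electronic, at B3LYP-D3(BJ)/def2-SVP; the barrier is counted from the minimum at the reactant end of the path; each number in a solvent rests on single points at the gas-phase geometries and is set against the gas phase; 0.5 kcal/mol or less counts as about the same. For this step the calculation gives a barrier of 23.3 kcal/mol in the gas phase. With the conductor-like model, acetonitrile lowers the barrier by 0.5 kcal/mol; toluene lowers it by 0.2 kcal/mol: both count as about the same as in the gas phase. With SMD, acetonitrile lowers the barrier by 0.7 kcal/mol; toluene lowers it by 0.7 kcal/mol. Which of the two continuum models is used, the conductor-like one or SMD, moves the barrier by no more than 0.5 kcal/mol for either solvent. The charges are IAO charges. The labelled atoms are C1, C3 and C4 of the allyl group, S5, and C2 and C7 of the vinyl group; at them C7-C1 forms, S5-C4 breaks, C2-S5 rises to a double bond, C4-C3 rises to a double bond, C7-C2 drops to a single bond and C3-C1 drops to a single bond. Signs aside, the labelled atoms bear 0.24 e less charge at the transition state than at the reactant end of the path. Take 100 steps computed alike whose labelled atoms bear over 0.10 e less charge, signs aside, at the transition state: acetonitrile in the conductor-like model lowers the barrier in 31 of them, leaves it about the same in 37 and raises it in 32; this step is among the 37 with about the same barrier; in SMD acetonitrile lowers this step's barrier. On the same geometries the more reliable ωB97M-V/def2-TZVP gives this step a gas-phase barrier of 31.7 kcal/mol.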